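Start with what sits on the reacting atoms. The nitrile oxide `CC(C)[C:6]#[N+:3][O-:9]` is a chain of three atoms, C6, N3 and O9, with an isopropyl group on C6 and nothing further on O9. N3 carries a formal positive charge and O9 a formal negative one. Its partner, the alkene `C[C:1](C)=[CH2:4]`, has two different ends: C1 carries two methyl groups, and C4 is a methylene end with two hydrogens. Each end of the chain has to bond to one end of the alkene, and there are two ways to pair them up.

On the first path, the substituted carbon at oxygen path, C6-C4 forms and O9-C1 forms, as in `CC(C)[C:6]#[N+:3][O-:9].C[C:1](C)=[CH2:4]>>CC(C)[C:6]1=[N:3][O:9][C:1](C)(C)[CH2:4]1`. The two methyl groups end up on the ring carbon joined to O9, and the product is `CC(C)[C:6]1=[N:3][O:9][C:1](C)(C)[CH2:4]1`. On the second path, the substituted carbon at carbon path, C6-C1 forms and O9-C4 forms, as in `CC(C)[C:6]#[N+:3][O-:9].C[C:1](C)=[CH2:4]>>CC(C)[C:6]1=[N:3][O:9][CH2:4][C:1]1(C)C`. Here the methylene carbon is joined to O9, the carbon with the two methyl groups sits right beside C6, and the product is `CC(C)[C:6]1=[N:3][O:9][CH2:4][C:1]1(C)C`. Both products are five-membered rings, and in both the alkene bond C1-C4 drops to a single bond and the triple bond C6-N3 drops to a double bond.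

What would one guess from the drawing alone? The forecaster reasoned that the two paths would differ in two ways. It reasoned that a bond from C6 to C1 would put the isopropyl group and both methyl groups on neighbouring ring carbons, and that a bond from C6 to C4 would keep those groups apart. The forecaster thought that the highest filled orbital of the alkene would have its largest coefficient on C4, and that C6 would pair best with that end. The forecaster argued that O9 would be better matched to C1, because the two methyl groups could stabilise developing positive character. The forecaster expected that the substituted carbon at oxygen path would have the lower barrier, and that the gap would be clear and not marginal.

Unless something else is named, an energy here is an electronic energy at ωB97M-V/def2-TZVP on geometries from B3LYP-D3(BJ)/def2-SVP in the gas phase, and a barrier is counted from the separated molecules. Concerning the two barriers, the blind forecast that the substituted carbon at oxygen path would have the lower barrier holds: the barrier in electronic energy above the separated molecules at ωB97M-V/def2-TZVP//B3LYP-D3(BJ)/def2-SVP in the gas phase on the substituted carbon at carbon path, 17.6 kcal/mol, is higher than that on the substituted carbon at oxygen path, 13.2 kcal/mol. The blind forecast of 4.0 kcal/mol for the gap by which the substituted carbon at oxygen path would lie below the other, both barriers taken in electronic energy above the separated molecules at ωB97M-V/def2-TZVP//B3LYP-D3(BJ)/def2-SVP in the gas phase, came out 0.4 kcal/mol too small, which counts as a hit.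

Now to the structures at the top of each path, where the reacting atoms form a ring of five atoms. The optimised structure on the first path has C6-C4 at 2.21 Å and O9-C1 at 2.42 Å at the transition state of the substituted carbon at oxygen path. The optimised structure on the second path has C6-C1 at 2.21 Å and O9-C4 at 2.27 Å at the transition state of the substituted carbon at carbon path.

That brings the direct comparison of the two paths. The barrier in electronic energy above the separated molecules at ωB97M-V/def2-TZVP//B3LYP-D3(BJ)/def2-SVP in the gas phase of the substituted carbon at carbon path lies 4.4 kcal/mol above that of the substituted carbon at oxygen path. The substituted carbon at oxygen path is favoured over the substituted carbon at carbon path, of the paths computed.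

What tells the two transition states apart? Distances alone leave open how far the bonding has come. Bond orders are Wiberg bond orders in the IAO basis, at B3LYP-D3(BJ)/def2-SVP. Read that way, the mean share of their change in bond order that the two forming bonds have made at the transition state of the substituted carbon at oxygen path, 25%, and that at the transition state of the substituted carbon at carbon path, 29%, are about the same. The transition state is early in both paths. How evenly the two new bonds are being made is a separate question, and here the synchronicity at the transition state of the substituted carbon at carbon path, 0.92, is larger than that at the transition state of the substituted carbon at oxygen path, 0.81.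

Turning to the two rings themselves, the reaction energy in electronic energy between the separate, relaxed molecules of the two sides at ωB97M-V/def2-TZVP//B3LYP-D3(BJ)/def2-SVP in the gas phase on the substituted carbon at carbon path, -45.7 kcal/mol, is higher than that on the substituted carbon at oxygen path, -51.1 kcal/mol. Last comes a second set of barriers: the barrier in electronic energy above the separated molecules at B3LYP-D3(BJ)/def2-SVP in the gas phase on the substituted carbon at oxygen path, 8.4 kcal/mol, is lower than that on the substituted carbon at carbon path, 12.8 kcal/mol.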